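Let us put the step on the board: `C=C(C)[C@@H]1CC[C@@]2([OH:3])[C@@H](O)CC[C@@H](C)[C@]2(C)C1.CC(C)[C:4](=O)[n+:9]1ccc(N2CCCC2)cc1.CC(=O)[O-:8]>>C=C(C)[C@@H]1CC[C@@]2([O:3][C:4](=O)C(C)C)[C@@H](O)CC[C@@H](C)[C@]2(C)C1.CC(=O)[OH:8].c1c[n:9]ccc1N1CCCC1`. We begin with the neighbours of the reacting atoms. O3 is the oxygen of a hydroxyl group on a ring-fusion carbon that carries no hydrogen, and H3 is the hydrogen of that group. The ring carbon next to this carbinol carbon bears a second hydroxyl group. C4 is the carbonyl carbon of the isobutyryl group, and it is bonded to N9, the positively charged ring nitrogen. The ring position opposite N9 bears a pyrrolidine ring. O8 is the negatively charged oxygen of the acetate.

Which bonds have to change? O3-C4 forms and H3-O8 forms, while C4-N9 breaks and O3-H3 breaks. The change drawn is an acyl transfer from an acyl pyridinium ion to an alcohol, with a carboxylate taking the proton.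

The forecaster had the drawings, the changing bonds, the method and what was asked, and no number. The forecaster reasoned that the pyrrolidine ring would stabilise the cation and make the pyridine a poorer leaving group, which should raise the barrier. The branched isobutyryl group and the tertiary carbinol should add to the barrier as well. The forecaster reasoned that a strongly electrophilic C4 and the collapse to neutral products should offset part of that. The forecaster pictured a transition state near the tetrahedral point. The forecaster expected C4-N9 to be clearly stretched because the pyridine should be a good leaving group. The forecaster expected O3-C4 to be substantially formed but long, since hindrance should keep O3 from a close approach before the proton had largely shifted.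

Now the transition state: how long are these bonds? The optimised structure shows an O3-C4 length of 1.95 Å and H3-O8 at 1.11 Å and C4-N9 at 1.55 Å and O3-H3 at 1.35 Å in the transition structure. As to O3-C4, the guess of 1.70 Å for O3-C4 was 0.25 Å too short. The forecast of 1.85 Å for C4-N9 proved 0.30 Å too long.

We set the reactant beside this, which has a C4-N9 distance of 1.48 Å at the reactant end of the path and an O3-H3 distance of 0.99 Å at the path's start. The product has an O3-C4 length of 1.35 Å at the end of the path and an H3-O8 distance of 0.98 Å at the path's end.

What do the bond orders say? Wiberg bond orders were taken from GFN2-xTB. Around C4 the transition state has a bond order of 0.38 for O3-C4 in the transition state and a bond order of 0.79 for C4-N9. Around H3 it has a bond order of 0.24 for O3-H3 and a bond order of 0.57 for H3-O8.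

How high is the step? Barriers are counted from the reactant-side minimum, as gas-phase electronic energy; in that minimum the molecules lie together as one complex. The coordinates and energies were obtained with OrbMol v2, which is a neural network potential. The potential approximates ωB97M-V with def2-TZVPD. A small network trained on similar steps at the potential's target DFT level corrected each electronic energy. For this step the computation finds a 14.7 kcal/mol barrier. The blind guess of 17.0 kcal/mol for the barrier ended up 2.3 kcal/mol too high. We finish the board with a -11.5 kcal/mol reaction energy, from start to end of the path, with the products still together as one complex. Just one starting arrangement and conformer of the partners was followed. Zero-point energy is missing from the electronic energies, and a hydrogen moves in this step. The path ends with the pyridine off the carbon, and a shallow adduct in between cannot be ruled out at the reference level.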